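I start at the reactant end, with every bond still as drawn on the left. Here is the step as drawn: `CC(=O)[C:6]#[N+:2][O-:3].COC(=O)C[C:8]#[C:4]C>>COC(=O)C[c:8]1[c:6](C(C)=O)[n:2][o:3][c:4]1C`.

As drawn, from left to right, this step is a 1,3-dipolar cycloaddition of a nitrile oxide to an alkyne.

Now I read the left side, atom by atom. C6 carries the acetyl group. C6 also shares a triple bond with N2. N2 holds the positive charge. O3 is bonded to N2 and holds the negative charge. That is one molecule done. The other has its triple bond between C8 and C4. C8 carries a methylene group, and that methylene group carries the methyl ester. C4 carries a methyl group.

Now the right side. C6 is bonded to C8. O3 is bonded to C4. The ring runs C8, C6, N2, O3, C4 and closes back on C8. I count five atoms in that drawn ring. The acetyl group stays on C6, the methyl group stays on C4, and the ester arm stays on C8. So two bonds form: C6-C8 and O3-C4. N2-O3, C6-N2 and C8-C4 all stay connected on the right. I keep that list in front of me and commit to it.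

Two things are open for me: where the transition state stands on the path and how high it is. I will ask each at its place. I fix my terms now. Unless something else is named, barriers are counted from the complex of the two partners and given in electronic energy, in the gas phase, at B3LYP-D3(BJ)/def2-SVP. The bond orders are of Wiberg's kind, in the IAO basis.

I look at the pair C6 and C8, then the pair O3 and C4. Once 1% of the stretch of the path in which the bonds change lies behind, the electronic energy at B3LYP-D3(BJ)/def2-SVP in the gas phase has come to 13.1 kcal/mol above the complex of the two partners; C6-C8 measures 2.52 Å (bond order 0.07), O3-C4 measures 2.62 Å (0.05).

I stay with C6-C8 and O3-C4. Where does the transition state lie? 21% of the stretch of the path in which the bonds change lies before the transition state.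

How high is it? The calculation gives a barrier that comes to 17.3 kcal/mol in electronic energy above the complex of the two partners at B3LYP-D3(BJ)/def2-SVP in the gas phase. Beside it stands a barrier that comes to 19.6 kcal/mol in electronic energy above the complex of the two partners at ωB97M-V/def2-TZVP//B3LYP-D3(BJ)/def2-SVP in the gas phase.

How far have the bond changes come there? Judged by how far the bond changes have come at the transition state, 18% on average (under 40% early, over 60% late), the transition state is early; the per cent of the stretch says where it lies on the way, which is another measure. Along the path the bonds change in one stage.

Now I return to C6-C8 and O3-C4. Once 98% of the stretch of the path in which the bonds change lies behind, the electronic energy at B3LYP-D3(BJ)/def2-SVP in the gas phase has come to 62.0 kcal/mol below the complex of the two partners; C6-C8 measures 1.48 Å (bond order 1.15), O3-C4 measures 1.48 Å (1.02).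

The point at 98% of that stretch is not the path's end: its energy stands 13.3 kcal/mol above the minimum at the product end of the path. The step as a whole has a reaction energy that comes to -75.3 kcal/mol in electronic energy between the minima at the two ends of the path at B3LYP-D3(BJ)/def2-SVP in the gas phase.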